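Question: in the step `n1(nccc1-c1cc(C(F)(F)F)cc(N(C(=O)c2ccc(C)c(Nc3cc(ccn3)-c3cccnc3)c2)C[CH:3]=[CH2:5])[c:2]1)C>>c1ncccc1-c1cc(Nc2cc(ccc2C)C(=O)N2C[C@H:3]([CH2:5])[c:2]3c2cc(C(F)(F)F)cc3-c2ccnn2C)ncc1`, which bonds change, how long are they at the transition state, and what is the barrier?

On the left, C2 is an aryl ring carbon that carries the unpaired electron and no hydrogen. Its two neighbours in the ring are the carbon bearing the amide nitrogen and the carbon bearing a methylpyrazole ring, and a trifluoromethyl group sits on the same aryl ring. The amide nitrogen also bears the allyl group through its methylene carbon. C3 is the inner alkene carbon, bonded to that methylene carbon and carrying one hydrogen, and C5 is the terminal alkene carbon, carrying two.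

The reaction is a five-membered ring closure by an aryl radical onto an allyl group.

One bond forms, C3-C2, and no bond breaks as drawn. C5-C3 becomes single, and on the right C5 is a methylene carbon that carries the unpaired electron.

Two questions about geometry come next. How long is the forming bond at the saddle point, and how does the alkene bond look there? The calculation places C3-C2 at 2.33 Å at the saddle, with C5-C3 of length 1.34 Å in the transition structure. The two sides of the step have C5-C3 at 1.32 Å at the path's start and C5-C3 at 1.49 Å at the product end. The closed ring carries a C3-C2 length of 1.53 Å at the product end of the path.

Now the energies: how high does the barrier lie, and where does the step end? For these numbers, energies are gas-phase electronic energy, measured from the minimum on the reactant side. The source of the energies and geometries is OrbMol v2, which is a neural network potential. The ring closure has a barrier of 1.8 kcal/mol. The step comes with a reaction energy that comes to -34.4 kcal/mol between the path's two minima. A single starting conformer underlies the barrier. The potential stands in for ωB97M-V with def2-TZVPD.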